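The forecaster could see the structures, the bonds that change, the level and the medium, and it could see no number of the calculation. The reaction as drawn is `COC(=O)[C:5]1=[C:7](O[Si](C)(C)C)[O:6][C:10](=[O:4])[C:1]1=[O:8]>>COC(=O)[C:5]([C:7](O[Si](C)(C)C)=[O:6])=[C:1]=[O:8].[C-:10]#[O+:4]`. As drawn, from left to right, this step is a loss of carbon monoxide from a furan-2,3-dione to an alpha-oxoketene.

The reactant `COC(=O)[C:5]1=[C:7](O[Si](C)(C)C)[O:6][C:10](=[O:4])[C:1]1=[O:8]` is built on a five-membered ring. Going round it, C5 is bonded to C7, C7 to O6, O6 to C10, C10 to C1 and C1 back to C5. C5 bears the methyl ester group and C7 the trimethylsilyloxy group, while C10 and C1 each carry an exocyclic oxygen, O4 and O8. Two bonds break, O6-C10 and C10-C1, and C10 departs with O4 as `[C-]#[O+]`. The remainder is `COC(=O)[C:5](=[C:1]=[O:8])[C:7](=[O:6])O[Si](C)(C)C`. In it C1-C5 rises to a double bond, C5-C7 drops to a single bond and O6-C7 rises to a double bond, while in the departing carbon monoxide C10-O4 rises to a triple bond.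

The forecaster reasoned that C10-C1 would be a weak bond, since it would join two electron-poor carbonyl carbons. It reasoned that cleaving this bond would generate the ketene unit directly. The forecaster argued that O6-C10 would gain strength from donation by the oxygen lone pairs. It expected the carbon-carbon bond to be stretched past the midpoint of its change at the transition state. The carbon-oxygen bond should then be only moderately elongated, with the departing carbon monoxide still loosely held at the oxygen end. The forecaster judged that the weak carbon-carbon link would lower the cost of the step. It expected the ester group and the silyloxy group to stabilise the product side. The forecaster thought that this step would be thermally accessible but not facile. From those considerations the forecaster inferred a figure for the free-energy barrier. The forecaster concluded that one bond far advanced and the other modestly advanced would place the transition state near the middle of the path.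

The calculation takes up these points one after the other. For the height of the step, what follows is free energy (harmonic, 1 M) at ωB97M-V/def2-TZVP on geometries from B3LYP-D3(BJ)/def2-SVP in the gas phase wherever nothing else is named, with each barrier counted from the minimum at the reactant end of the path. The path runs in one stage. The saddle point on that path carries a single imaginary frequency of 253i cm-1. The motion is shared between the two ring bonds: O6-C10 makes up 36% of the stretching of the two breaking bonds in the imaginary mode, and C10-C1 makes up 64% of the stretching of the two breaking bonds in the imaginary mode. The climb along the path comes out as a 17.9 kcal/mol barrier in free energy (harmonic, 1 M) above the minimum at the reactant end of the path at ωB97M-V/def2-TZVP//B3LYP-D3(BJ)/def2-SVP in the gas phase. The blind forecast of 28.0 kcal/mol for the barrier in free energy (harmonic, 1 M) above the minimum at the reactant end of the path at ωB97M-V/def2-TZVP//B3LYP-D3(BJ)/def2-SVP in the gas phase was 10.1 kcal/mol too high. Over the whole step the calculation gives a reaction energy of -4.1 kcal/mol in free energy (harmonic, 1 M) between the minima at the two ends of the path at ωB97M-V/def2-TZVP//B3LYP-D3(BJ)/def2-SVP in the gas phase.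

Geometry comes next, with the ring bond to oxygen. The structures along the path show O6-C10 at 1.41 Å at the reactant end of the path and O6-C10 at 2.06 Å at the transition state. The forecast of 1.75 Å for O6-C10 was 0.31 Å too short. The carbon-carbon ring bond has C10-C1 at 1.56 Å at the reactant end of the path and C10-C1 at 2.07 Å at the transition state. For this bond, the forecast of 2.05 Å for C10-C1 was 0.02 Å too short, which counts as a hit.

Lengths give way to electronic measures: charges are IAO charges and bond orders are Wiberg bond orders in the IAO basis, at B3LYP-D3(BJ)/def2-SVP. Around the remaining skeleton the transition state has a bond order of 1.52 for O6-C7 at the transition state, a bond order of 1.39 for C1-C5 and a bond order of 1.09 for C5-C7. The two exocyclic carbonyl links show a bond order of 2.39 for C10-O4 and a bond order of 1.98 for C1-O8. On the ring oxygen the charge runs from -0.34 e on O6 at the reactant end of the path to -0.45 e on O6 at the transition state. The carbon that departs carries 0.47 e on C10 at the reactant end of the path and 0.28 e on C10 at the transition state. Its ketene neighbour carries 0.29 e on C1 at the reactant end of the path and 0.43 e on C1 at the transition state.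

The two breaking bonds remain. The bond order of C10-C1 at the transition state, 0.37, is larger than that of O6-C10, 0.24. O6-C10 has made 75% of its change in bond order at the transition state, and C10-C1 has made 58% of its change in bond order. At the transition state, O6-C10 is further along than C10-C1, and along the path O6-C10 changes before C10-C1. The forecast that C10-C1 would be the more advanced of the two does not hold. On average the two breaking bonds stand at 66% of their change in bond order at the transition state. The blind forecast that the transition state would be central does not hold: the transition state is late.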